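`O=C1CC[N+:3](=[CH2:5])[N-:1]1.C[C:6]#[C:9]CO`

You have two bonds to make here, C5-C9 and N1-C6, and you read them off the reaction as drawn: `O=C1CC[N+:3](=[CH2:5])[N-:1]1.C[C:6]#[C:9]CO>>C[C:6]1=[C:9](CO)[CH2:5][N:3]2CCC(=O)[N:1]21`. As drawn, from left to right, this step is a 1,3-dipolar cycloaddition of an azomethine imine to an alkyne.

What does each molecule bring? The cyclic molecule is a five-membered ring in which N3 is bonded to N1. N3 carries the formal plus charge and a double bond to C5, a methylene end outside the ring. N1 carries the formal minus charge, and its other ring neighbour is the carbon of the ring carbonyl group. Two methylene groups link that carbonyl carbon back to N3. The other molecule is an open chain built on the triple bond C9-C6: C6 bears a methyl group, and C9 bears a hydroxymethyl group. Which atoms meet? C5 joins C9, and N1 joins C6. C5-N3 drops to a single bond, and C9-C6 is a double bond in the product. What is new in the product? A second five-membered ring, made of N1, N3, C5, C9 and C6, shares the link between N1 and N3 with the original ring, and both formal charges are gone.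

In the steps of this class two molecules meet at the saddle point; either barrier is a height above the separated molecules; energies, harmonic frequencies and geometries are from B3LYP-D3(BJ)/def2-SVP, each gas ideal, 1 atm, 298.15 K. The Gibbs free energy of activation is the electronic barrier plus the changes in zero-point energy and thermal enthalpy, plus the entropy term, which is minus the temperature times the change in entropy. For this step the calculation gives 3.0 kcal/mol in electronic energy and 18.8 kcal/mol in free energy: its correction is +15.8 kcal/mol. At the saddle point the two partners travel and tumble as one body; the free motion that is lost shows in the entropy term, +15.0 kcal/mol by itself. Among 392 steps of this class the correction runs from +12.7 kcal/mol to +15.4 kcal/mol in four cases of five, with +13.9 kcal/mol as its median; the step told here lies over that range. With 13.9 kcal/mol added, the electronic barrier met the barrier in free energy within 1.5 kcal/mol in at least four of five counted steps; the same serves for a further step of the class. This step's own sum, 16.9 kcal/mol, misses the computed 18.8 kcal/mol by 1.9 kcal/mol: outside the margin.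

How often such an estimate holds was counted on some computed cases of the class; for further cases it may hold less often.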